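`CC(=O)[C:3]1=[C:4](F)[C:8](=[O:9])[C:7](=[O:10])[O:6]1`

The question is how high the barrier of this step stands, and how far that number differs from level to level.

The reactant holds a five-membered ring of C3, C4, C8, C7 and O6. C3 carries an acetyl group and is bonded to the ring oxygen O6. C4 carries the fluorine. C8 is a ketone carbon with O9 on it. C7 is a carbonyl carbon with O10 on it, and it is bonded to both O6 and C8. The reaction as drawn is `CC(=O)[C:3]1=[C:4](F)[C:8](=[O:9])[C:7](=[O:10])[O:6]1>>CC(=O)[C:3]([C:4](F)=[C:8]=[O:9])=[O:6].[C-:7]#[O+:10]`.

The step drawn here, read from left to right, is a loss of carbon monoxide from a furan-2,3-dione to an alpha-oxoketene.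

Two bonds break, O6-C7 and C7-C8, and C7 leaves with O10 as carbon monoxide. In the open chain that stays behind, O6-C3 rises to a double bond, C4-C3 drops to a single bond and C8-C4 rises to a double bond, while in the carbon monoxide C7-O10 rises to a triple bond. The fluorine stays on C4 and the acetyl group stays on C3.

The saddle point and the minima on both sides were optimised at B3LYP-D3(BJ)/def2-SVP in the gas phase, and every other level here is a single point on those structures. What does the barrier come to at the level of the geometry? What do the single points give for this saddle point? And what is the energy of the whole step?

Unless something else is named, an energy here is an electronic energy at B3LYP-D3(BJ)/def2-SVP in the gas phase and a barrier is counted from the reactant at its lowest located minimum. For this step the calculation finds a barrier of 33.2 kcal/mol at B3LYP-D3(BJ)/def2-SVP in the gas phase, in electronic energy, above the reactant at its lowest located minimum. The first single point, with the same basis set, comes to a barrier of 33.4 kcal/mol at B3LYP/def2-SVP//B3LYP-D3(BJ)/def2-SVP in the gas phase, in electronic energy, above the reactant at its lowest located minimum. The second single point, with another basis set, comes to a barrier of 31.6 kcal/mol at B3LYP-D3(BJ)/6-31G(d)//B3LYP-D3(BJ)/def2-SVP in the gas phase, in electronic energy, above the reactant at its lowest located minimum.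

Now the whole step. Starting from the level of the geometry, the calculation arrives at a reaction energy of 21.9 kcal/mol at B3LYP-D3(BJ)/def2-SVP in the gas phase, in electronic energy, between the separate, relaxed molecules of the two sides. The first single point carries a reaction energy of 19.4 kcal/mol at B3LYP/def2-SVP//B3LYP-D3(BJ)/def2-SVP in the gas phase, in electronic energy, between the separate, relaxed molecules of the two sides. The second single point carries a reaction energy of 21.6 kcal/mol at B3LYP-D3(BJ)/6-31G(d)//B3LYP-D3(BJ)/def2-SVP in the gas phase, in electronic energy, between the separate, relaxed molecules of the two sides.

Next come the shifts of the barrier against the level of the geometry, in the same order. At B3LYP-D3(BJ)/def2-SVP, in electronic energy, the D3(BJ) dispersion term moves the barrier, counted from the reactant at its lowest located minimum, by 0.2 kcal/mol: the two values count as about the same. For the other basis set, in electronic energy in the gas phase, the change from B3LYP-D3(BJ)/def2-SVP to B3LYP-D3(BJ)/6-31G(d)//B3LYP-D3(BJ)/def2-SVP lowers the barrier, counted from the reactant at its lowest located minimum, by 1.6 kcal/mol.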